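I start where the forecaster started. The forecaster thought of the substitution pattern at once. It should decide how the bonds form.

I write the reaction down: `CO[c:3]1o[cH:8][cH:9][cH:5]1.c1coc([CH:1]=[O:4])n1>>CO[C@:3]12O[C@H:8]([CH:9]=[CH:5]1)[O:4][C@H:1]2c1ncco1`. As drawn, from left to right, this step is a hetero-Diels-Alder reaction of a diene with a heterodienophile. Partner A is `CO[c:3]1[cH:5][cH:9][cH:8]o1`, which bears C3, C5, C8 and C9, and partner B is `[O:4]=[CH:1]c1ncco1`, which bears C1 and O4.

I read the drawing. The methoxy group sits on C3. The ring oxygen of partner A joins C3 and C8. In partner B, C1 is double-bonded to O4 and carries a five-membered ring with one nitrogen and one oxygen. Two bonds form: C3-C1 and C8-O4. C5-C9 rises to a double bond. C3-C5 and C9-C8 drop to single bonds, and C1-O4 drops to a single bond. C3, C5, C9, C8, O4 and C1 make up the new six-membered ring of the product, and the old ring oxygen bridges C3 and C8.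

Now the forecaster's reasoning, step by step. The forecaster mistakenly reasoned that the methoxy group would make C3 the nucleophilic site, when in fact that group makes the far end of the diene, C8, the nucleophilic one. It reasoned that C1 would be the electrophilic end, pulled further that way by the ring it carries. The forecaster argued that the carbonyl oxygen would be a poor nucleophile toward C8 at the outset. So C3-C1 should lead strongly, and C8-O4 should lag. The forecaster expected C8-O4 to be the longer of the two at the saddle point. The forecaster judged both partners to be reluctant ones. It reasoned that matched donor and acceptor groups would still bring the barrier within reach. The forecaster concluded that the average over both bonds would place the transition state midway along the path.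

I turn to the calculation. The path runs in one stage. The saddle point carries a single imaginary frequency of 571i cm-1.

I take the carbon-carbon contact. The optimised structure has C3-C1 at 2.02 Å at the transition state. The forecast of 2.02 Å for C3-C1 is exactly the calculated value and counts as a hit.

Then the carbon-oxygen contact. Here the same structure has C8-O4 at 1.82 Å. The forecast of 2.50 Å for C8-O4 is 0.68 Å longer than the calculated value. The guess that C8-O4 would be the longer of the two contacts does not hold.

I look at the other end of the path, where I find C3-C1 at 1.61 Å at the product end of the path and C8-O4 at 1.45 Å.

How far have the bonds come? Bond orders are Wiberg bond orders in the IAO basis and charges are IAO charges, at B3LYP-D3(BJ)/def2-SVP. The two new bonds carry a bond order of 0.47 for C3-C1 at the transition state and a bond order of 0.50 for C8-O4. C3-C1 stands at 54% of its change in bond order, and C8-O4 stands at 56% of its change in bond order. At the transition state, C8-O4 and C3-C1 are about equally far along, with a synchronicity of 0.98 at the transition state. The guess that C3-C1 would lead strongly and C8-O4 would lag does not hold. On average the two forming bonds stand at 55% of their change in bond order at the transition state. The blind forecast that the transition state would be central holds: this is a central transition state.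

The orbitals come next. The gap from the HOMO of partner B to the LUMO of partner A at B3LYP-D3(BJ)/def2-SVP, 8.2 eV, is larger than the gap from the HOMO of partner A to the LUMO of partner B at B3LYP-D3(BJ)/def2-SVP, 3.3 eV. Which way does charge move? Partner A has given up 0.34 e of charge at the transition state, and partner B has taken up 0.34 e of charge at the transition state.

Now the energy. Unless something else is named, barriers are counted from the separated molecules and given in electronic energy, in the gas phase, at ωB97M-V/def2-TZVP//B3LYP-D3(BJ)/def2-SVP. The transition state computed for this step is the exo one; the endo one lies lower in energy. Bending the partners into shape has its price: the electronic distortion energy of partner A at B3LYP-D3(BJ)/def2-SVP in the gas phase, 33.1 kcal/mol, is larger than that of partner B, 16.9 kcal/mol. Against that price stands an electronic interaction energy of -28.8 kcal/mol between the two distorted partners at the transition state at B3LYP-D3(BJ)/def2-SVP in the gas phase.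

For the whole step I note a reaction energy that comes to -1.6 kcal/mol between the separate, relaxed molecules of the two sides, in electronic energy at ωB97M-V/def2-TZVP//B3LYP-D3(BJ)/def2-SVP in the gas phase.

One figure for the climb is a barrier that comes to 21.3 kcal/mol above the separated molecules, in electronic energy at B3LYP-D3(BJ)/def2-SVP in the gas phase. The figure I commit to is a barrier that comes to 22.4 kcal/mol above the separated molecules, in electronic energy at ωB97M-V/def2-TZVP//B3LYP-D3(BJ)/def2-SVP in the gas phase. The blind forecast of 21.0 kcal/mol for the barrier in electronic energy above the separated molecules at ωB97M-V/def2-TZVP//B3LYP-D3(BJ)/def2-SVP in the gas phase lies 1.4 kcal/mol under the calculated value and counts as a hit.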